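Which bonds have to be made and broken in `[H]/N=C/[N+:7](N)([O-:3])[CH3:4]>>[H]/N=C/[N:7](N)[O:3][CH3:4]`, and between which of the atoms C4, O3 and N7?

The steps of one class all share one pattern of changing bonds between the same elements; in this step a carbon-oxygen bond forms and a carbon-nitrogen bond breaks; the members are steps that start from one molecule, taken from a public data set and computed anew. The sorting looks at the changing bonds and at which of them share an atom, at nothing beyond in the molecule; the members hold up to 10 non-hydrogen atoms.

What is the starting molecule? It is overall neutral, with two formal charges on neighbouring atoms. N7 carries the positive charge and four bonds: to O3, to the methyl carbon C4, to an amino nitrogen with two hydrogens, and to the carbon of an imine unit. That carbon bears one hydrogen and a double bond to a nitrogen that also bears one hydrogen. O3 carries the negative charge and is bonded to N7 alone.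

Which bond is lost, and which is new? C4-N7 breaks and C4-O3 forms. These two bonds share C4, a carbon with three hydrogens. The two atoms between which C4 changes partner, N7 and O3, are directly bonded to each other in the reactant.

What is new in the product? O3 now bears C4, and the two atoms make up a methoxy group on N7. O3 has two bonds and N7 has three, and neither atom carries a formal charge.

B3LYP-D3(BJ)/def2-SVP for energies, geometries and harmonic frequencies alike, an ideal gas at 298.15 K and 1 atm; in this class one molecule passes through the saddle point, and barriers count from the minimum at the reactant end of the path. Zero-point energy, thermal enthalpy and entropy all change on the way up; the first two changes, and minus the temperature times the third, make the electronic barrier a free energy of activation. A correction of -2.6 kcal/mol leads from this step's barrier of 58.8 kcal/mol in electronic energy to 56.2 kcal/mol in free energy. -0.6 kcal/mol is the entropy term by itself: translation and nearly all rotation of the single molecule carry through to the saddle point unchanged. -2.3 kcal/mol is the median correction over 137 of the class's steps, and -3.4 kcal/mol to -0.6 kcal/mol holds four in five of them; the step told here lies inside that range. The rule to carry over: electronic barrier less 2.3 kcal/mol gives the barrier in free energy, within 1.7 kcal/mol for at least four in five counted steps. Here: 58.8 kcal/mol less 2.3 kcal/mol leaves 56.5 kcal/mol, against 56.2 kcal/mol computed: 0.3 kcal/mol apart, inside the margin.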